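How high is the barrier for `C[C:4]1=[C:7](C(F)(F)F)[C:9](=[O:5])[C:1](=[O:8])[O:2]1>>C[C:4]([C:7](C(F)(F)F)=[C:9]=[O:5])=[O:2].[C-:1]#[O+:8]`, and how far does that number depend on the level of theory?

Start with the bonds. Two bonds have to break, O2-C1 and C1-C9, and both of them end at C1. No bond forms between atoms that were apart. The rest is a change of order along the remaining atoms: O2-C4 rises to a double bond, C7-C4 drops to a single bond, and C9-C7 rises to a double bond. C1-O8 rises to a triple bond in the departing carbon monoxide.

Now look at the reactant, `C[C:4]1=[C:7](C(F)(F)F)[C:9](=[O:5])[C:1](=[O:8])[O:2]1`. Its five-membered ring runs O2, C1, C9, C7, C4, with the methyl group on C4, the trifluoromethyl group on C7, and a carbonyl oxygen on each of C1 and C9. The two breaking bonds take C1 out of that ring, so the ring opens and the open chain `CC(=O)C(=C=O)C(F)(F)F` remains, beside `[C-]#[O+]`.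

The step drawn here, read from left to right, is a loss of carbon monoxide from a furan-2,3-dione to an alpha-oxoketene.

Two questions are open. How high is the saddle point between these structures? And how far does that height differ from one level to another? The saddle point and the minima on both sides were optimised at B3LYP-D3(BJ)/def2-SVP, and each other level is a single point on those geometries. What follows is electronic energy at B3LYP-D3(BJ)/def2-SVP in the gas phase wherever nothing else is named, with each barrier counted from the reactant at its lowest located minimum.

For the height of the saddle point, the calculation finds a 28.3 kcal/mol barrier in electronic energy above the reactant at its lowest located minimum at B3LYP-D3(BJ)/def2-SVP in the gas phase. The step also carries a reaction energy in electronic energy between the separate, relaxed molecules of the two sides at B3LYP-D3(BJ)/def2-SVP in the gas phase that comes to 21.5 kcal/mol.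

Now the single points on the same structures, one level after the other. The first of them brings a 33.0 kcal/mol barrier in electronic energy above the reactant at its lowest located minimum at PBE0-D3(BJ)/def2-TZVP//B3LYP-D3(BJ)/def2-SVP in the gas phase. Beside that barrier stands a reaction energy in electronic energy between the separate, relaxed molecules of the two sides at PBE0-D3(BJ)/def2-TZVP//B3LYP-D3(BJ)/def2-SVP in the gas phase that comes to 24.6 kcal/mol. Set against B3LYP-D3(BJ)/def2-SVP, PBE0-D3(BJ)/def2-TZVP//B3LYP-D3(BJ)/def2-SVP raises the barrier, counted from the reactant at its lowest located minimum, by 4.8 kcal/mol, both in electronic energy in the gas phase.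

What of the second single point? It yields a 27.7 kcal/mol barrier in electronic energy above the reactant at its lowest located minimum at ωB97M-V/def2-TZVP//B3LYP-D3(BJ)/def2-SVP in the gas phase. With it comes a reaction energy in electronic energy between the separate, relaxed molecules of the two sides at ωB97M-V/def2-TZVP//B3LYP-D3(BJ)/def2-SVP in the gas phase that comes to 13.9 kcal/mol. Set against B3LYP-D3(BJ)/def2-SVP, ωB97M-V/def2-TZVP//B3LYP-D3(BJ)/def2-SVP moves the barrier, counted from the reactant at its lowest located minimum, by 0.6 kcal/mol, which counts as about the same, both in electronic energy in the gas phase.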